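`CN(C)[C:1]([S:7][CH2:8][CH:6]=[CH2:5])=[CH2:4]`

The ring of atoms in which the bonds change runs C1, S7, C8, C6, C5, C4 and back to C1 in the reaction `CN(C)[C:1]([S:7][CH2:8][CH:6]=[CH2:5])=[CH2:4]>>CN(C)[C:1](=[S:7])[CH2:4][CH2:5][CH:6]=[CH2:8]`, and at the saddle point these six reacting atoms stand in a boat. The reactant as drawn is an open chain. C1 carries the dimethylamino group, S7 and a double bond to the methylene carbon C4. S7 carries the allyl group, whose methylene carbon C8 is joined to C6, and C6 is double-bonded to the terminal methylene carbon C5. The chain thus ends in C4 and C5, each at the end of a double bond, with C1, S7, C8 and C6 between them. Of the five bonds in the chain, S7-C8 is the middle one. The product shows what must change. There, C4 and C5 are joined and C8 has lost its link to sulfur: C4-C5 forms and S7-C8 breaks. C1 now holds S7 by a double bond, so C1-S7 rises to a double bond and C4-C1 drops to a single bond. In the allyl part, C8-C6 rises to a double bond and C6-C5 drops to a single bond. One bond thus forms, one breaks and four change their order, and every other bond stays as drawn. The allyl group has passed from sulfur to carbon, now bound through its other end: C5 sits on C4, and C8 is the new terminal methylene carbon. Reactant and product are isomers, and the product is a thioamide; a shift of this kind is called a thio-Claisen rearrangement.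

No structure was relaxed in a solvent: each number there rests on single points at the gas-phase geometries and is set against the gas phase; energies are electronic, at B3LYP-D3(BJ)/def2-SVP, the barrier counted from the minimum at the reactant end of the path; 0.5 kcal/mol or less counts as about the same. The calculation gives this rearrangement a barrier of 18.1 kcal/mol in the gas phase. S7 stands on C1 in both structures as drawn. Acetonitrile lowers the barrier by 0.7 kcal/mol in the conductor-like model and lowers it by 0.8 kcal/mol in SMD. The dimethylamino group stands on C1 in both structures as drawn. Toluene lowers the barrier by 0.3 kcal/mol in the conductor-like model and lowers it by 0.7 kcal/mol in SMD: the first counts as about the same as in the gas phase. Between the two solvents in the conductor-like model the barrier differs by 0.4 kcal/mol, which counts as about the same. By charge is meant the IAO charge. The labelled atoms as drawn are C1, C4, C5, C6, C8 and S7, and at them C4-C5 forms, S7-C8 breaks, C1-S7 rises to a double bond, C8-C6 rises to a double bond, C4-C1 drops to a single bond and C6-C5 drops to a single bond. Signs aside, the labelled atoms bear 0.12 e less charge at the transition state than at the reactant end of the path. Take 100 steps computed alike whose labelled atoms bear over 0.10 e less charge, signs aside, at the transition state: acetonitrile in the conductor-like model lowers the barrier in 31 of them, leaves it about the same in 36 and raises it in 33; this step is among the 31 with the lower barrier; in SMD acetonitrile lowers this step's barrier. On the same geometries the more reliable ωB97M-V/def2-TZVP gives this step a gas-phase barrier of 26.0 kcal/mol.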